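The reactant `COC(OC)[C@H:6]([CH:9]=[CH2:5])[O:2][C:7](OC)=[CH2:1]` is an ether in which O2 links two carbon fragments. C6 bears a hydrogen, a dimethoxymethyl group and a vinyl arm in which C9 is double-bonded to the methylene end C5. C7 bears a methoxy group and is double-bonded to the methylene end C1. The step as drawn is `COC(OC)[C@H:6]([CH:9]=[CH2:5])[O:2][C:7](OC)=[CH2:1]>>COC(OC)/[CH:6]=[CH:9]/[CH2:5][CH2:1][C:7](OC)=[O:2]`. As drawn, from left to right, this step is a Claisen-type [3,3]-sigmatropic rearrangement of an allyl vinyl or allyl aryl ether, sulfide or amine. Across the drawing, C1-C5 forms and O2-C6 breaks. C7-O2 rises to a double bond and C6-C9 rises to a double bond. C1-C7 drops to a single bond and C9-C5 drops to a single bond. In the calculation, the reacting atoms form a ring of six atoms at the transition state, and its shape is a boat.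

From the structures the forecaster reasoned that the two oxygens on C7 would make C1 electron rich and should ease the step. It reasoned that a boat should cost extra over a chair, and that the dimethoxymethyl group on C6 should add a further cost. The forecaster expected the step to release energy, with a weak carbon-oxygen single bond traded for a strong ester carbonyl and a new carbon-carbon single bond.

For the energies that speak to these points, unless the sentence names something else, read every energy as electronic energy at ωB97M-V/def2-TZVP on geometries from B3LYP-D3(BJ)/def2-SVP in the gas phase and every barrier as measured from the reactant at its lowest located minimum. The calculation arrives at a barrier of 26.1 kcal/mol in electronic energy above the reactant at its lowest located minimum at ωB97M-V/def2-TZVP//B3LYP-D3(BJ)/def2-SVP in the gas phase. The blind forecast of 31.0 kcal/mol for the barrier in electronic energy above the reactant at its lowest located minimum at ωB97M-V/def2-TZVP//B3LYP-D3(BJ)/def2-SVP in the gas phase turned out 4.9 kcal/mol too high.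

The same saddle point can be quoted in other kinds of energy. Zero-point energy enters next, with a barrier of 25.2 kcal/mol in electronic energy with zero-point energy above the reactant at its lowest located minimum at ωB97M-V/def2-TZVP//B3LYP-D3(BJ)/def2-SVP in the gas phase. For enthalpy the computed value is a barrier of 24.8 kcal/mol in enthalpy above the reactant at its lowest located minimum at ωB97M-V/def2-TZVP//B3LYP-D3(BJ)/def2-SVP in the gas phase. Free energy comes next, as a barrier of 26.6 kcal/mol in free energy (harmonic, 1 atm) above the reactant at its lowest located minimum at ωB97M-V/def2-TZVP//B3LYP-D3(BJ)/def2-SVP in the gas phase. Treating the low modes after Grimme leaves a barrier of 25.9 kcal/mol in free energy (low modes after Grimme, 1 atm) above the reactant at its lowest located minimum at ωB97M-V/def2-TZVP//B3LYP-D3(BJ)/def2-SVP in the gas phase.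

The standard state of a free energy names the reference at which each species is taken: a fixed pressure for a gas, a fixed molar concentration for a dissolved species. Referred to that molar state, the harmonic treatment stands at a barrier of 26.6 kcal/mol in free energy (harmonic, 1 M) above the reactant at its lowest located minimum at ωB97M-V/def2-TZVP//B3LYP-D3(BJ)/def2-SVP in the gas phase. The treatment after Grimme stands at a barrier of 25.9 kcal/mol in free energy (low modes after Grimme, 1 M) above the reactant at its lowest located minimum at ωB97M-V/def2-TZVP//B3LYP-D3(BJ)/def2-SVP in the gas phase.

The path ends in a reaction energy that comes to -40.9 kcal/mol in electronic energy between the minima at the two ends of the path at ωB97M-V/def2-TZVP//B3LYP-D3(BJ)/def2-SVP in the gas phase. The geometry method gives a reaction energy that comes to -40.6 kcal/mol in electronic energy between the minima at the two ends of the path at B3LYP-D3(BJ)/def2-SVP in the gas phase. The step also has a reaction energy that comes to -37.3 kcal/mol in electronic energy between the reactant and the product, each at its lowest located minimum at ωB97M-V/def2-TZVP//B3LYP-D3(BJ)/def2-SVP in the gas phase. As for the reaction energy, the blind forecast of -27.0 kcal/mol for the reaction energy in electronic energy between the reactant and the product, each at its lowest located minimum at ωB97M-V/def2-TZVP//B3LYP-D3(BJ)/def2-SVP in the gas phase turned out 10.3 kcal/mol too high.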